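Which bonds change in this step, and what does the calculation give for it? In the reactant `CC(C)/[N:3]=[C:7](\C)[CH-:5][N+:2]#[C:9]C`, an isopropyl group sits on N3, a methyl group on C7 and a second methyl group on C9; the product is `CC(C)[n:3]1[c:9](C)[n:2][cH:5][c:7]1C`. As drawn, from left to right, this step is a ring closure of a C-imidoyl nitrile ylide to an imidazole. Along the open chain of the reactant, N3 is joined to C7 by a double bond, and C7 is joined to C5 by a single bond. C5 carries one hydrogen and a formal negative charge. C5 is bonded to N2, which carries a formal positive charge and is joined to C9 by a triple bond. N3 and C9 stand at the two ends of this chain. On the product side these two atoms are bonded: C9-N3 is the new bond, and it closes the ring through N2, C5 and C7. No connection between two atoms is gone. In the drawing of the product, C5-C7 rises to a double bond and C7-N3 drops to a single bond. C9-N2, a triple bond in the reactant, is drawn as a double bond in the product. N3 is bonded to three carbon atoms in the product: C7, C9 and that of the isopropyl group. No atom of the product carries a formal charge. The energies are electronic, in the gas phase; reaction energies are differences between the reactant and the product, each at its lowest located minimum; both levels are run on one set of geometries, from B3LYP-D3(BJ)/def2-SVP. At B3LYP/def2-SVP this step's reaction energy is -56.7 kcal/mol; at B3LYP-D3(BJ)/def2-SVP it is -59.8 kcal/mol: the reaction energy shifts by -3.1 kcal/mol. Among the 43 steps counted for this class, shifts run from -2.8 kcal/mol to -0.8 kcal/mol in eight cases of ten, with a median of -2.1 kcal/mol; this step, one of those counted, lies under that span. Given a further step of the class, the class's rule gives its reaction energy at B3LYP-D3(BJ)/def2-SVP as the one at B3LYP/def2-SVP less 2.1 kcal/mol, with a margin of 1.3 kcal/mol, as far as that span reaches from the median; that margin is on the change of level alone. This step by the rule: -56.7 kcal/mol less 2.1 kcal/mol comes to -58.8 kcal/mol; the calculation at B3LYP-D3(BJ)/def2-SVP has -59.8 kcal/mol; the difference, 1.0 kcal/mol, is inside the margin; since the margin is the span's longer side, a step beyond the end nearer the median can still lie inside it.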